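In `CC[C:6](=[O:8])/[C:9](Cl)=[C:4](/C)[O:7][Si:1](C)(C)C>>CC/[C:6]([O:8][Si:1](C)(C)C)=[C:9](\Cl)[C:4](C)=[O:7]`, O8-Si1 forms and O7-Si1 breaks. The step drawn here, read from left to right, is a 1,5-shift of a silyl group between the two oxygens of a silyl enol ether of a 1,3-dicarbonyl compound. The reactant, `CC[C:6](=[O:8])/[C:9](Cl)=[C:4](/C)[O:7][Si:1](C)(C)C`, holds the reacting atoms in an open chain of five, O8, C6, C9, C4 and O7, with Si1 attached at the O7 end. C6 carries an ethyl group and a double bond to O8, which makes that end of the chain a ketone carbonyl. C9 carries a chlorine atom and a double bond to C4. C4 carries a methyl group and O7, and O7 links C4 to Si1. Si1 has four bonds on both sides of the arrow: three to methyl carbons and one to oxygen. As drawn, C6 and O7 stand on the same side of the double bond between C9 and C4, with the chlorine atom and the methyl group on the other side. Four further bonds change. C6-C9 rises to a double bond, and C9-C4 drops to a single bond. C4-O7 rises to a double bond, and O8-C6 drops to a single bond. No carbon-carbon bond forms or breaks. In the product, `CC/[C:6]([O:8][Si:1](C)(C)C)=[C:9](\Cl)[C:4](C)=[O:7]`, the trimethylsilyl group stands on O8, and C4 is now the ketone carbon. As drawn, O8 and C4 stand on the same side of the new double bond between C6 and C9, with the ethyl group and the chlorine atom on the other side. Gas phase, electronic energies, barriers from the reactant at its lowest located minimum; the geometries come from B3LYP-D3(BJ)/def2-SVP. 9.8 kcal/mol at B3LYP-D3(BJ)/def2-SVP, 9.9 kcal/mol at ωB97M-V/def2-TZVP: this step's barrier moves by +0.1 kcal/mol between the two. In its class, 96 steps computed alike, the same change comes to +0.1 kcal/mol in the median and to between -0.4 kcal/mol and +0.6 kcal/mol in eight of ten: this step lies inside that span. A small median move, +0.1 kcal/mol: what counts on a next step of this class computed alike is the allowance, 0.5 kcal/mol around the barrier at B3LYP-D3(BJ)/def2-SVP with the median added: it held in eight of ten or more of these steps. For this step too the sum came within the allowance: 9.9 kcal/mol, 0.0 kcal/mol from its barrier at ωB97M-V/def2-TZVP; taken as it is, the barrier at B3LYP-D3(BJ)/def2-SVP misses that at ωB97M-V/def2-TZVP by 0.1 kcal/mol; this step is itself among the 96 steps counted.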